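Look at the reaction as drawn, and start with the groups on its reacting atoms: `c1ccc([C:7]#[N+:4][CH2-:1])cc1.c1coc([C:8]#[N:3])n1>>c1ccc([C:7]2=[N:4][CH2:1][N:3]=[C:8]2c2ncco2)cc1`. The step drawn here, read from left to right, is a 1,3-dipolar cycloaddition of a nitrile ylide to a nitrile.

What do you see on the left? One molecule, `[CH2-:1][N+:4]#[C:7]c1ccccc1`, has a chain of three atoms: C7, N4 and C1. C7 bears a phenyl ring and is joined to N4 by a triple bond. N4 carries a formal positive charge. C1 is a methylene end, with two hydrogens and a formal negative charge, and it is singly bonded to N4. And the partner? That is `[N:3]#[C:8]c1ncco1`, a cyano group on a five-membered ring. The cyano carbon, C8, is bonded to the ring carbon that stands between the ring oxygen and the ring nitrogen. N3 is the cyano nitrogen, the end atom of the group, with a triple bond to C8 and no other neighbour.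

Now you turn to the right side, `c1ccc([C:7]2=[N:4][CH2:1][N:3]=[C:8]2c2ncco2)cc1`. Which bonds are new? Two bonds form: C7-C8 joins the carbon bearing the phenyl ring to the cyano carbon, and C1-N3 joins the methylene carbon to the cyano nitrogen. Is any bond gone? None is: C8-N3 is drawn triple on the left and double on the right, and C7 now has a double bond to N4. The new five-membered ring consists of C7, N4, C1, N3 and C8, with the methylene carbon between the two nitrogens. C7 bears the phenyl ring, and C8 bears the ring with oxygen and nitrogen. What became of the formal charges? The product is drawn with none.

Electronic energies in the gas phase are used throughout; reaction energies are differences between the separate, relaxed molecules of the two sides; only the level of the energy changes: the geometries are those of B3LYP-D3(BJ)/def2-SVP. This step's reaction energy is -65.3 kcal/mol at B3LYP-D3(BJ)/def2-SVP and -58.8 kcal/mol at B3LYP-D3(BJ)/def2-TZVP: the reaction energy shifts by +6.5 kcal/mol. Among the 39 steps counted for this class, the same change of level shifts the reaction energy by +6.0 kcal/mol in the median, by +5.2 kcal/mol to +6.6 kcal/mol in eight of ten; this step, one of those counted, lies inside that span. As to a further step of the class, add 6.0 kcal/mol to the value at B3LYP-D3(BJ)/def2-SVP, and the result estimates its reaction energy at B3LYP-D3(BJ)/def2-TZVP; the margin is 0.8 kcal/mol (how far the span above reaches from its median); it is the shift's spread that the margin measures: how near either level comes to the true value is another matter. Applied to this step, the rule turns -65.3 kcal/mol into -59.3 kcal/mol (plus 6.0 kcal/mol); the calculation at B3LYP-D3(BJ)/def2-TZVP has -58.8 kcal/mol, 0.5 kcal/mol away, inside the margin. On the same geometries the more reliable ωB97M-V/def2-TZVP gives this step a reaction energy of -67.6 kcal/mol.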